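`Cl[c:3]1o[cH:6][cH:9][cH:2]1.COC(=O)[C:8](F)=[CH2:4]>>COC(=O)[C@@:8]1(F)[C@@:3]2(Cl)O[C@H:6]([CH:9]=[CH:2]2)[CH2:4]1`

`Cl[c:3]1o[cH:6][cH:9][cH:2]1.COC(=O)[C:8](Cl)=[CH2:4]>>COC(=O)[C@:8]1(Cl)[C@:3]2(Cl)O[C@@H:6]([CH:9]=[CH:2]2)[CH2:4]1`

The pair shown is made of two reactions of a single class: each time, from left to right as drawn, a Diels-Alder reaction.

Both reactions start from the same furan ring, with chlorine on C3 and the ring oxygen between C3 and C6. Its partner on the left-hand side is an alkene with a methylene end at C4 and, on C8, a methyl ester group and one halogen. The right-hand side of each reaction is a single bridged molecule: a six-membered carbon ring made of C3, C8, C4, C6, C9 and C2, with the former furan oxygen spanning C3 and C6. In both reactions two bonds form, C3-C8 and C6-C4. Three double bonds of the left-hand side are gone: C3-C2, C9-C6 and C8-C4 each drop to a single bond, while C2-C9 rises to a double bond. The one changed group is the halogen on C8: fluorine in the fluoro member, chlorine in the chloro member. On the left-hand side it sits on C8, an atom of the alkene double bond. On the right-hand side it sits on the same atom, now a ring carbon at one end of the new C3-C8 bond, next to C3 and its chlorine.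

The reaction energies compared are electronic ones, for the gas phase; the same structures, those optimised at B3LYP-D3(BJ)/def2-SVP, are used at both levels; both reaction energies are defined alike: the difference between the separate, relaxed molecules of the two sides, with the left-hand side subtracted; a difference of 1.0 kcal/mol or less is too close to call; above that, the lower reaction energy is the more negative or less positive one.

At B3LYP-D3(BJ)/def2-SVP the reaction energy of the fluoro member is -11.4 kcal/mol and that of the chloro member -10.8 kcal/mol: a difference of 0.6 kcal/mol, too close to call.

The reaction energies at B3LYP-D3(BJ)/def2-TZVP are -5.6 kcal/mol (the fluoro member) and -4.5 kcal/mol (the chloro member): the fluoro member is lower in reaction energy by 1.1 kcal/mol.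

The difference, the chloro member's reaction energy less the fluoro member's, is what a formal exchange would cost or give: the chloro member's reaction forwards together with the fluoro member's backwards.

From B3LYP-D3(BJ)/def2-SVP to B3LYP-D3(BJ)/def2-TZVP, +5.8 kcal/mol is the shift of the fluoro member's reaction energy and +6.3 kcal/mol that of the chloro member's; the difference between the two changes by 0.5 kcal/mol, from +0.6 kcal/mol to +1.1 kcal/mol.

From 3,825 reactions of this class 3,580 pairs were formed and counted: the median shift of a reaction energy is 7.7 kcal/mol in size, the median change of a difference 0.4 kcal/mol; eight in ten differences change by 0.9 kcal/mol or less; ranking is possible at B3LYP-D3(BJ)/def2-SVP for 2,304 pairs: at B3LYP-D3(BJ)/def2-TZVP the ranking comes out the same in 2,049, opposite in 27, too close to call in 228; this pair is one of the pairs counted for the class.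

For one more pair from the class, take the difference at B3LYP-D3(BJ)/def2-TZVP to be its value at B3LYP-D3(BJ)/def2-SVP: within 0.9 kcal/mol of that value eight times out of ten; in 2,049 of the 2,304 ranked pairs the lower member stays the same; for a single reaction energy the median shift is 7.7 kcal/mol: at least twice a difference's 0.4 kcal/mol; the accuracy of either level is not what these counts test.

The rule, applied to this pair, misses by 0.5 kcal/mol, within the 0.9 kcal/mol allowed; no ranking can be given at B3LYP-D3(BJ)/def2-SVP; at B3LYP-D3(BJ)/def2-TZVP the fluoro member is the lower.

How often such an estimate holds was counted on some computed cases of the class; for further cases it may hold less often.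

The reaction energies are better taken from ωB97M-V/def2-TZVP, which on the same geometries gives -15.9 kcal/mol for the fluoro member and -14.6 kcal/mol for the chloro member.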